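`Fc1cc(F)cc(-c2ccc[c:2]([N:8]=[N+:1]=[N-:3])[n:5]2)c1`

At the reactant end of the path stands a pyridine ring with two substituents, one on each carbon next to the ring nitrogen N5. One of these carbons, C2, carries an azide chain, and the other carries a phenyl ring with two fluorine atoms. In the chain, N8 is bonded to C2, N1 is the central nitrogen with a formal positive charge, and N3 is the terminal nitrogen with a formal negative charge. N5 has two bonded neighbours in the ring, and N3 has one, N1. N3 and N5 are as yet unbonded. The step as drawn is `Fc1cc(F)cc(-c2ccc[c:2]([N:8]=[N+:1]=[N-:3])[n:5]2)c1>>Fc1cc(F)cc(-c2ccc[c:2]3[n:8][n:1][n:3][n:5]23)c1`. As drawn, from left to right, this step is an azide-tetrazole ring closure. Reading the two sides against each other, N5-N3 is the one bond that forms, and no bond breaks in the drawn structures. The drawn product holds a five-membered ring of four nitrogen atoms and one carbon atom, fused to a six-membered ring, and it carries no formal charges. The difluorophenyl group stays on its carbon on both sides. The calculation adds C2-N8 and N1-N3 to the bonds that change, each in its bond order; bond orders are Wiberg bond orders in the IAO basis. Energies enter here: barriers are counted from the minimum at the reactant end of the path; unless something else is named they are given in electronic energy, in the gas phase, at B3LYP-D3(BJ)/def2-SVP. The atoms to follow along the path are N5 and N3. What is the distance N5-N3 at the opening of the stretch in which the bonds change? At 3% of the stretch of the path in which the bonds change the electronic energy at B3LYP-D3(BJ)/def2-SVP in the gas phase is 14.5 kcal/mol above the minimum at the reactant end of the path, with N5-N3 at 2.43 Å (bond order 0.10). Where does the transition state lie? The transition state lies at 50% of the stretch of the path in which the bonds change. Judged by how far the bond changes have come, the transition state is early. How high does the path go? The calculation gives a barrier in electronic energy above the minimum at the reactant end of the path at B3LYP-D3(BJ)/def2-SVP in the gas phase that comes to 21.2 kcal/mol. Beside it stands a barrier in electronic energy above the minimum at the reactant end of the path at ωB97M-V/def2-TZVP//B3LYP-D3(BJ)/def2-SVP in the gas phase that comes to 20.4 kcal/mol. In how many stages do the bonds change? Along the path the bonds change in one stage. At what point of the stretch does N5-N3 reach the middle of its change? N5-N3 is half changed at 60% of the stretch of the path in which the bonds change. N5-N3 is again the bond to look at in the closing part of the stretch: at 98% of the stretch of the path in which the bonds change the electronic energy at B3LYP-D3(BJ)/def2-SVP in the gas phase is 8.3 kcal/mol above the minimum at the reactant end of the path, with N5-N3 at 1.44 Å (bond order 1.09). The point at 98% of that stretch is not the path's end: its energy stands 4.2 kcal/mol above the minimum at the product end of the path. The step has a 4.1 kcal/mol reaction energy in electronic energy between the minima at the two ends of the path at B3LYP-D3(BJ)/def2-SVP in the gas phase.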